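Take one starting material, `C[N+:4](C)([C@@H:5](c1ccc(Br)cc1)[CH:8]=[CH2:7])[O-:2]`, and let it go two ways. It is an amine oxide. N4 carries two methyl groups and the negatively charged O2, and N4 is joined to C5. C5 carries the bromophenyl ring and a vinyl group, with C8 attached to C5 and C7 as the methylene end. Read as a chain, the reacting atoms run from O2 through N4, C5 and C8 to C7, and the new bond joins the two ends of that chain.

Both paths change the same bonds. C7-O2 forms, C5-N4 breaks, C8-C5 rises to a double bond, and C7-C8 drops to a single bond. That makes one bond formed, one broken and two changed in order. The bromophenyl ring and the two methyl groups stay untouched, and the nitrogen and oxygen remain bonded to each other.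

What differs is the geometry of the new alkene. One path, `C[N+:4](C)([C@@H:5](c1ccc(Br)cc1)[CH:8]=[CH2:7])[O-:2]>>C[N:4](C)[O:2][CH2:7]/[CH:8]=[CH:5]/c1ccc(Br)cc1`, gives the E-alkene, with the ring and the methylene carbon on opposite sides of the double bond. The other, `C[N+:4](C)([C@@H:5](c1ccc(Br)cc1)[CH:8]=[CH2:7])[O-:2]>>C[N:4](C)[O:2][CH2:7]/[CH:8]=[CH:5]\c1ccc(Br)cc1`, gives the Z-alkene, with the two on the same side. For a chemist after this product, the alkene geometry is the thing to know.

That leaves several open questions. How far has each changing bond come at each transition state? What charge does the oxygen carry there? How high is each barrier, and how do the two products compare?

To follow the bonds, note that charges are IAO charges and bond orders are Wiberg bond orders in the IAO basis, at B3LYP-D3(BJ)/def2-SVP. Along the path, the transition state is early in both paths. On the shared ground, the two paths are about the same in the share of its change in bond order that C7-O2 has made, the charge on C7, the charge on C5 and the charge on N4, all at the transition state.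

The bond to watch is the one that breaks. Start with the E-alkene path. C5-N4 stands at 41% of its change in bond order at the E-alkene transition state, and at the E-alkene transition state, C7-O2 is less advanced than C5-N4. Now turn to the Z-alkene path. C5-N4 stands at 54% of its change in bond order at the Z-alkene transition state, and at the Z-alkene transition state, C5-N4 is further along than C7-O2.

O2 carries a negative formal charge in the drawn reactant and none in the drawn products. What does it hold at the two saddle points? In the calculation, the charge on O2 at the Z-alkene transition state, -0.49 e, is more positive than that at the E-alkene transition state, -0.53 e.

Now the energies, and with them the convention behind them. Unless something else is named, an energy here is an electronic energy at ωB97M-V/def2-TZVP on geometries from B3LYP-D3(BJ)/def2-SVP in the gas phase, and a barrier is counted from the reactant at its lowest located minimum. Setting the two saddle points side by side, from the E-alkene path to the Z-alkene path the barrier in electronic energy above the reactant at its lowest located minimum at ωB97M-V/def2-TZVP//B3LYP-D3(BJ)/def2-SVP in the gas phase goes up by 7.4 kcal/mol, from 15.3 kcal/mol to 22.7 kcal/mol. For the fork as a whole, the E-alkene path is favoured over the Z-alkene path, of the paths computed. For a second look at the same two paths, the barrier in electronic energy above the reactant at its lowest located minimum at B3LYP-D3(BJ)/def2-SVP in the gas phase on the Z-alkene path, 11.1 kcal/mol, is higher than that on the E-alkene path, 6.2 kcal/mol.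

Each path ends at its own alkene, and the reaction energy in electronic energy between the separate, relaxed molecules of the two sides at ωB97M-V/def2-TZVP//B3LYP-D3(BJ)/def2-SVP in the gas phase on the E-alkene path, -14.3 kcal/mol, is lower than that on the Z-alkene path, -12.7 kcal/mol.

One question remains from the bond that breaks. Does the share of its change in bond order that C5-N4 has made go along with the barrier in this pair?

In this pair the lower barrier in electronic energy above the reactant at its lowest located minimum at ωB97M-V/def2-TZVP//B3LYP-D3(BJ)/def2-SVP in the gas phase goes with the smaller share of its change in bond order that C5-N4 has made at the transition state.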